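The structures as drawn differ in one group and in nothing else. Diazomethane, `C=[N+]=[N-]`, meets a terminal alkyne in both reactions: `C#CCC(=O)OCC` in the ethoxycarbonyl member and `C#CCc1ccccc1Cl` in the 2-chlorophenyl member. The ethoxycarbonyl reaction is drawn as `[CH2:2]=[N+:7]=[N-:1].CCOC(=O)C[C:3]#[CH:4]>>CCOC(=O)C[C:3]1=[CH:4][CH2:2][N:7]=[N:1]1`, and the 2-chlorophenyl reaction as `[CH2:2]=[N+:7]=[N-:1].Clc1ccccc1C[C:3]#[CH:4]>>Clc1ccccc1C[C:3]1=[CH:4][CH2:2][N:7]=[N:1]1`. Two bonds form: C2-C4 at the terminal carbon C4, and N1-C3 at the internal carbon C3, so a ring of five atoms closes. C2-N7, drawn double in the dipole, drops to a single bond in the ring, and C4-C3 is drawn triple on one side and double on the other. The varied group stands on none of the reacting atoms. It hangs on a methylene carbon, and that methylene carbon is bonded to C3.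

The forecaster reasoned that neither group would be conjugated with the triple bond and that any influence on the reacting carbons would pass by induction or through space. It reasoned that diazomethane would act as the nucleophilic partner, so anything that lowered the empty orbital of the alkyne should help. It reasoned that the ester group would pull density from the alkyne through the methylene more strongly than the chlorinated ring. The forecaster argued that the ester carbonyl oxygen might also make a weak contact with the nitrogen end of the dipole. The chlorinated ring could offer no such contact in the same way. The forecaster concluded that the ethoxycarbonyl member would have the lower barrier, and it guessed a figure for the gap.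

Energies are given in electronic energy at ωB97M-V/def2-TZVP//B3LYP-D3(BJ)/def2-SVP in the gas phase and a barrier is counted from the separated molecules, unless something else is named. The blind forecast that the ethoxycarbonyl member would have the lower barrier holds: the barrier in electronic energy above the separated molecules at ωB97M-V/def2-TZVP//B3LYP-D3(BJ)/def2-SVP in the gas phase for the ethoxycarbonyl member, 16.0 kcal/mol, is lower than that for the 2-chlorophenyl member, 17.2 kcal/mol. On the size of the gap, the blind forecast of 1.2 kcal/mol for the gap by which the ethoxycarbonyl member would lie below the other, both barriers taken in electronic energy above the separated molecules at ωB97M-V/def2-TZVP//B3LYP-D3(BJ)/def2-SVP in the gas phase, came out exactly right, which counts as a hit. Read from one member to the other, the barrier in electronic energy above the separated molecules at ωB97M-V/def2-TZVP//B3LYP-D3(BJ)/def2-SVP in the gas phase of the 2-chlorophenyl member lies 1.2 kcal/mol above that of the ethoxycarbonyl member.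

For the transition states, the bond orders are of Wiberg's kind, in the IAO basis and the charges are IAO charges, at B3LYP-D3(BJ)/def2-SVP. The bond to ask about next is N1-C3, closing at the carbon beside the methylene, and then C2-C4 at the terminal carbon. How far has each bond come in the two members, and what charge stands on the reacting atoms? The two members are about the same in the share of its change in bond order that C2-C4 has made, the share of its change in bond order that N1-C3 has made, the charge on C2, the charge on N1, the charge on C4 and the charge on C3, all at the transition state. Along the path, the transition state is early in both members. The two ring products stand at the end of the step, and the reaction energy in electronic energy between the separate, relaxed molecules of the two sides at ωB97M-V/def2-TZVP//B3LYP-D3(BJ)/def2-SVP in the gas phase for the ethoxycarbonyl member, -59.7 kcal/mol, is lower than that for the 2-chlorophenyl member, -58.0 kcal/mol.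

The pair has a second set of barriers, from the method that supplied the geometries. The ethoxycarbonyl member has a 12.9 kcal/mol barrier in electronic energy above the separated molecules at B3LYP-D3(BJ)/def2-SVP in the gas phase for the ethoxycarbonyl member. The 2-chlorophenyl member has a 13.9 kcal/mol barrier in electronic energy above the separated molecules at B3LYP-D3(BJ)/def2-SVP in the gas phase for the 2-chlorophenyl member.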